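The 4-pyridyl member is drawn as `C[C:7]1=[CH:2][CH2:3][S:4](=O)(=O)[CH2:10][CH:1]=[C:8]1c1ccncc1>>C/[C:7]([CH:2]=[CH2:3])=[C:8](\c1ccncc1)[CH:1]=[CH2:10].O=[S:4]=O`, and the cyano member as `C[C:7]1=[CH:2][CH2:3][S:4](=O)(=O)[CH2:10][CH:1]=[C:8]1C#N>>C/[C:7]([CH:2]=[CH2:3])=[C:8](\C#N)[CH:1]=[CH2:10].O=[S:4]=O`. Each of the two reactions drawn here, read from left to right, is a cheletropic loss of sulfur dioxide from a 2,7-dihydrothiepine 1,1-dioxide to a hexa-1,3,5-triene whose middle double bond is cis along the chain.

The two reactants differ in one group: C8 bears a 4-pyridyl ring in the 4-pyridyl member and a cyano group in the cyano member. Each reactant is a seven-membered ring of six carbons and one sulfur. S4 carries two oxygens and is bonded to the methylene carbons C3 and C10; C3 is joined to C2, and C10 to C1. The ring has one double bond between C2 and C7 and another between C1 and C8, while a single bond links C7 to C8. C7 bears a methyl group in both members.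

In both reactions two bonds break, C3-S4 and C10-S4, and none forms. On one side of the ring, C3-C2 rises to a double bond and C2-C7 drops to a single bond. On the other side, C1-C10 rises to a double bond and C8-C1 drops to a single bond. C7-C8, between them, rises to a double bond.

The changed group stands on neither end of a breaking bond. C8 is joined to C1, and C1 to C10, the carbon that parts from S4. The bond from C8 to the group is drawn alike on both sides of each reaction.

S4 leaves with its two oxygens as sulfur dioxide. The other product is an open chain running C3, C2, C7, C8, C1, C10, with the methyl group on C7 and the varied group on C8.

For either member a barrier is the height above the reactant at its lowest located minimum; at 1.0 kcal/mol or less a gap counts as too close to call; the geometries come from the gas phase for both media; the kind of energy and the level stay the same throughout: electronic energy, at B3LYP-D3(BJ)/def2-SVP. For the 4-pyridyl member the barrier in the gas phase is 23.3 kcal/mol, for the cyano member it is 21.3 kcal/mol: the two lie 2.0 kcal/mol apart, and the cyano member has the lower barrier. In a conductor-like polarizable continuum model of acetonitrile one finds a barrier of 24.5 kcal/mol for the 4-pyridyl member and of 22.5 kcal/mol for the cyano member, a gap of 2.0 kcal/mol with the cyano member as the lower. The change from the gas phase to the conductor-like model of acetonitrile moves the 4-pyridyl member's barrier by +1.2 kcal/mol and the cyano member's by +1.2 kcal/mol; the gap, the cyano member's barrier less the 4-pyridyl member's, stays at -2.0 kcal/mol: unchanged to the tenth. Taking the counted pairs of the class together, 128 pairs of 92 reactions, the same change of medium moves a barrier by 1.2 kcal/mol in the median and a pair's gap by 0.3 kcal/mol, sizes without sign; eight of ten gaps move by 0.6 kcal/mol or less; the order that is called in the gas phase, in 67 pairs, stands in the conductor-like model of acetonitrile in 61, is turned round in none and is too close to call in 6; the class's count takes in this pair too. For a further pair of this class, the gap in the conductor-like model of acetonitrile is estimated as the gap in the gas phase, plus or minus 0.6 kcal/mol in eight cases of ten; against a gap's 0.3 kcal/mol, a barrier's own median move is 1.2 kcal/mol: twice as much or more; how true the continuum model is lies outside these numbers. This pair's gap moves by 0.0 kcal/mol, within the allowance of 0.6 kcal/mol; the order of the two holds, with the cyano member the lower in the gas phase as in the conductor-like model of acetonitrile.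

How often such an estimate holds was counted on some computed cases of the class; for further cases it may hold less often.

Outside that comparison, on the same geometries, the more reliable ωB97M-V/def2-TZVP gives gas-phase barriers of 40.1 kcal/mol for the 4-pyridyl member and 37.7 kcal/mol for the cyano member.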